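`COC(=O)C[C:6]#[N+:2][S-:1].FC(F)[C:4]#[CH:3]`

On C6 of `COC(=O)C[C:6]#[N+:2][S-:1]` sits a methylene group, and this methylene carries a methyl ester group, whose carbonyl carbon stands two bonds from C6. C6 is joined by a drawn triple bond to N2, which bears a formal positive charge. N2 is joined in turn to S1, which bears a formal negative charge and has no other neighbour. The three atoms C6, N2 and S1 thus form an unbranched unit with S1 at one end and the substituted carbon C6 at the other. The partner, `FC(F)[C:4]#[CH:3]`, is a molecule of three carbons in which C3 and C4 are joined by a triple bond. C3 is the terminal carbon and carries one hydrogen. C4 carries a difluoromethyl group, whose carbon bears two fluorines and one hydrogen. The whole change is drawn as `COC(=O)C[C:6]#[N+:2][S-:1].FC(F)[C:4]#[CH:3]>>COC(=O)C[c:6]1[n:2][s:1][c:4](C(F)F)[cH:3]1`. The two ends of the unit attach to the two carbons of the triple bond: C6-C3 forms as a new bond, joining the ester-bearing end to the hydrogen-bearing carbon, and S1-C4 forms as a new bond, joining the sulfur to the carbon with the difluoromethyl group. C6-N2 and C3-C4, each a triple bond as drawn in its reactant, stand as ring bonds in the product. That product, `COC(=O)C[c:6]1[n:2][s:1][c:4](C(F)F)[cH:3]1`, is an isothiazole, a five-membered ring that holds a sulfur and a nitrogen bonded to each other, and it carries no formal charges as drawn. Every atom of both reactants is present in it. The methylene with its methyl ester group stays on C6, which is bonded to N2 in the ring. The difluoromethyl group stays on C4, which is bonded to S1. C3 keeps its hydrogen and stands between C4 and C6.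

As drawn, this reaction is a 1,3-dipolar cycloaddition of a nitrile sulfide to an alkyne; a card of that class is counted over 41 such reactions that we have computed ourselves, each with a path that joins its two ends; all of them are computed here along the path that bonds the substituted carbon of the alkyne to the sulfur end of the dipole, and pair a nitrile sulfide with a terminal alkyne. Energies are electronic energies at ωB97M-V/def2-TZVP//B3LYP-D3(BJ)/def2-SVP in the gas phase; a barrier counts from the separated molecules. On the card the middle eight tenths of the barriers run from 5.6 kcal/mol to 11.5 kcal/mol, around a median of 8.4 kcal/mol. As an estimate for a member left out, the median of the others has a mean absolute error of 1.9 kcal/mol; for 44% of the members it lies within two kcal/mol. For this reaction the estimate, the median of the other members, is 8.5 kcal/mol. Calculated, the barrier is 7.3 kcal/mol. Against the card's middle eight tenths this barrier lies inside the span. The estimate came out 1.2 kcal/mol too high, a miss smaller than the card's mean error of 1.9 kcal/mol. At the saddle point, for C6-C3 eight of ten of the card's reactions have 2.16 Å to 2.36 Å, the card estimates 2.24 Å, and the calculation gives 2.31 Å; for S1-C4 eight of ten of the card's reactions have 2.71 Å to 3.32 Å, the card estimates 2.85 Å, and the calculation gives 2.80 Å. As judged by how far its bonds have changed, the saddle point is early.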